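The bonds to be made and broken stand in the drawing, `[H]/[N:5]=[C:8](\C)O[CH2:1][CH:4]=[O:6]>>[O+:6]#[C-:4].C[C@:8]1([NH2:5])O[CH2:1]1`. N5-H4 forms, C8-C1 forms, C4-H4 breaks and C1-C4 breaks. C8-N5 drops to a single bond. C4 starts as the aldehyde carbon, bearing H4 and doubly bonded to O6, and the pair C4 and O6 leaves as carbon monoxide, drawn with a triple bond between them. C8-C1 closes a three-membered ring with the oxygen that links those two carbons, and C8 ends up bearing the methyl group and the amino group.

Now let us put the calculation on the board. The saddle point and the minima on both sides of it are optimised at B3LYP-D3(BJ)/def2-SVP, and every other level we use today is a single point on those geometries. At the saddle point, five of the six named atoms form a ring, and a bond that changes lies outside it. How high is the barrier for all this reorganisation? How far does that number differ from level to level? And what of the reaction energy at each level?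

What follows is electronic energy at B3LYP-D3(BJ)/def2-SVP in the gas phase wherever nothing else is named, with each barrier counted from the minimum at the reactant end of the path. We begin with the level of the geometries, which gives a barrier in electronic energy above the minimum at the reactant end of the path at B3LYP-D3(BJ)/def2-SVP in the gas phase that comes to 72.2 kcal/mol. For the two ends of the path we write down a reaction energy of 25.4 kcal/mol in electronic energy between the minima at the two ends of the path at B3LYP-D3(BJ)/def2-SVP in the gas phase.

Next on the board, the calculation has a barrier in electronic energy above the minimum at the reactant end of the path at B3LYP/def2-SVP//B3LYP-D3(BJ)/def2-SVP in the gas phase that comes to 72.7 kcal/mol. Beside it on the board goes a reaction energy of 25.1 kcal/mol in electronic energy between the minima at the two ends of the path at B3LYP/def2-SVP//B3LYP-D3(BJ)/def2-SVP in the gas phase. What is the shift in the barrier? Set against B3LYP-D3(BJ)/def2-SVP, B3LYP/def2-SVP//B3LYP-D3(BJ)/def2-SVP moves the barrier, counted from the minimum at the reactant end of the path, by 0.5 kcal/mol, which counts as about the same, both in electronic energy in the gas phase.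

Our remaining entry on the board is a barrier in electronic energy above the minimum at the reactant end of the path at M06-2X/def2-TZVP//B3LYP-D3(BJ)/def2-SVP in the gas phase that comes to 75.9 kcal/mol. We note next to it a reaction energy of 17.5 kcal/mol in electronic energy between the minima at the two ends of the path at M06-2X/def2-TZVP//B3LYP-D3(BJ)/def2-SVP in the gas phase. And the shift in the barrier here? Set against B3LYP-D3(BJ)/def2-SVP, M06-2X/def2-TZVP//B3LYP-D3(BJ)/def2-SVP raises the barrier, counted from the minimum at the reactant end of the path, by 3.7 kcal/mol, both in electronic energy in the gas phase.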